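The bonds to be made and broken stand in `COC[C@@H:3]([CH:7]=[CH2:4])[N+:2](C)(C)[O-:5]>>COC/[CH:3]=[CH:7]/[CH2:4][O:5][N:2](C)C`: C4-O5 forms and C3-N2 breaks.

As drawn, from left to right, this step is a [2,3]-Meisenheimer rearrangement of an allylic amine oxide.

What is the reactant at the nitrogen end? N2 carries a formal positive charge and is bonded to two methyl groups, to C3 and to O5, and O5 carries the formal negative charge. The molecule is an amine oxide.

What sits at the carbon that N2 is bonded to? C3 is a stereocentre, drawn with one hydrogen, a methoxymethyl group and a vinyl group. In that vinyl group C7 is bonded to C3, and C4 is the methylene end.

What becomes of the vinyl group? C4-C7 drops to a single bond and C7-C3 rises to a double bond. This double bond is drawn trans, with the methoxymethyl group on C3 and the methylene C4 on C7 at opposite corners, and C3 is a stereocentre no longer.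

What does the product look like at the oxygen? O5 links C4 to N2, N2 has three bonds, and no atom carries a formal charge.

Every barrier is taken from the reactant at its lowest located minimum; the barriers told here are electronic energies, all at B3LYP-D3(BJ)/def2-SVP; nothing was optimised in a solvent model: the gas-phase geometries are kept, and the energy in such a model is computed on them as they are.

In a conductor-like polarizable continuum model of acetonitrile this step's barrier is 14.1 kcal/mol; in the SMD (solvation model based on density) continuum model of acetonitrile it is 12.7 kcal/mol, a shift of -1.4 kcal/mol with the change of model.

Taking the 89 counted steps of the class together, eight of ten shifts lie from -1.5 kcal/mol to -0.8 kcal/mol, around a median of -1.0 kcal/mol; this step is one of the counted; it lies within that span.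

Should a further step of the class come up, take 1.0 kcal/mol off the value in the conductor-like model of acetonitrile, and the result estimates that step's barrier in the SMD model of acetonitrile; that estimate has a margin of 0.5 kcal/mol (so far does the span reach from its median); no error of a continuum model is in that margin, only the spread of the shift.

On the present step 14.1 kcal/mol less 1.0 kcal/mol comes out at 13.1 kcal/mol; computed in the SMD model of acetonitrile, the barrier is 12.7 kcal/mol; the two lie 0.4 kcal/mol apart, inside the margin; the barrier in the conductor-like model of acetonitrile, left as it is, lies 1.4 kcal/mol from the value computed in the SMD model of acetonitrile. On the same geometries the more reliable ωB97M-V/def2-TZVP puts this step's gas-phase barrier 10.4 kcal/mol higher than B3LYP-D3(BJ)/def2-SVP does.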